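`CCC[C:6]([CH:9]=[CH2:3])=[CH2:2].N#C[C:7]#[C:4]C#N`

C3-C7 and C2-C4 are the two bonds to be made in `CCC[C:6]([CH:9]=[CH2:3])=[CH2:2].N#C[C:7]#[C:4]C#N>>CCC[C:6]1=[CH:9][CH2:3][C:7](C#N)=[C:4](C#N)[CH2:2]1`, and the drawing marks no bond as broken outright.

As drawn, from left to right, this step is a Diels-Alder reaction with an alkyne as the dienophile.

What are the two molecules on the left? The diene is a chain of four carbons, C2, C6, C9 and C3, with the double bonds C6-C2 and C3-C9 at its ends and the single bond C9-C6 between them. C2 and C3 are its methylene ends, C9 carries one hydrogen, and C6 carries a propyl chain. The alkyne has the triple bond C7-C4, and each of these two carbons carries a cyano group.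

What stands on the right? One molecule, a ring of six carbons.

Which atoms do the new bonds join? C3-C7 joins a methylene end of the diene to a cyano-bearing carbon of the alkyne, and C2-C4 joins the other methylene end to the other cyano-bearing carbon.

What becomes of the multiple bonds of the left side? C3-C9 drops to a single bond, and C6-C2 drops to a single bond. C9-C6 rises to a double bond. C7-C4, triple on the left, is a double bond in the ring.

One set of geometries, optimised at B3LYP-D3(BJ)/def2-SVP, serves both levels; electronic energies in the gas phase are used throughout; reaction energies are differences between the separate, relaxed molecules of the two sides.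

At M06-2X/def2-TZVP this step's reaction energy is -69.3 kcal/mol; at ωB97M-V/def2-TZVP it is -73.0 kcal/mol: a shift of -3.7 kcal/mol.

In this class, with 121 steps counted, shifts run from -5.1 kcal/mol to -3.3 kcal/mol in eight cases of ten, with a median of -4.1 kcal/mol; this step is among those counted and lies inside that span.

For a further step in this class, take 4.1 kcal/mol off its reaction energy at M06-2X/def2-TZVP to estimate the one at ωB97M-V/def2-TZVP, give or take 1.0 kcal/mol, that span's farthest reach from its median; the margin is on the shift between the two levels alone, not on how accurate either level is.

Applied to this step, the rule turns -69.3 kcal/mol into -73.4 kcal/mol (less 4.1 kcal/mol); the value computed at ωB97M-V/def2-TZVP is -73.0 kcal/mol, 0.4 kcal/mol away, inside the margin.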